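`c1(c[cH:3][c:2](-[c:4]2[c:7]3c(ncc[cH:6]3)n(-c3cc(c(OC)c(OC)c3)OC)[n:1]2)[c:5]([O:8]C)c1)F`

Read the groups around the bond C2-C4 before anything else, in this molecule: `c1(c[cH:3][c:2](-[c:4]2[c:7]3c(ncc[cH:6]3)n(-c3cc(c(OC)c(OC)c3)OC)[n:1]2)[c:5]([O:8]C)c1)F`. Next to the axis, C5 bears a methoxy group, C3 bears a hydrogen, C7 belongs to a fused ring and N1 is bare. No bond forms or breaks: this is the passage of two linked aromatic rings through one plane. Going through the plane brings C5 past N1 and C3 past C7. Only this passage was computed, not the one that brings C5 past C7. The moving part links the six-membered ring at C2 to the five-membered ring at C4. Both energies and geometries were produced by OrbMol v2, which is a neural network potential.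

The forecaster began with the five-membered ring, reasoning that its wide exterior angles splayed the neighbouring groups away from C2-C4 and left the crowding milder than between two six-membered rings. It placed O8 beside N1 and H3 in the bay facing H6 in the flat form, and judged this the cheaper flat arrangement, since the bulky group stayed away from that peri hydrogen. That form still paid for H3 meeting H6, a contact the forecaster took seriously because a simple aryl group on this skeleton was already mildly twisted. It added a second charge for the lone pairs of O8 and N1, which faced each other at short range with nothing to screen them. Conjugation between the rings, it allowed, repaid part of this cost, while the methyl of the methoxy group pointed away from the bond and added no trouble. The forecaster therefore pictured a moderately twisted start that balanced conjugation against both contacts, with a barrier built from those separate charges.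

Geometry comes first in this answer. The twist of one ring against the other moves from about 50° through 0° in the transition state to about 50°. The forecast of 44° for the twist at the start was about 6° too narrow. The torsion C5-C2-C4-C7 is 180° at the saddle point. Where C5 passes N1, O8···N1 closes to 2.61 Å at the transition state. Where C3 passes C7, H3···H6 closes to 1.85 Å at the saddle point. The potential imitates ωB97M-V in def2-TZVPD. C2-C4 is 1.47 Å at the start, 1.48 Å in the transition state and 1.47 Å at the end. The angle C5-C2-C4 is 122° at the start, 123° in the transition state and 122° at the end. Barriers start from the first minimum, in gas-phase electronic energy. From there the molecule makes a climb of 3.6 kcal/mol to the saddle point. The barrier comes from one starting conformer. End minus start comes to 0.1 kcal/mol, and the two count as level. The final mark goes to the energy estimate. On the barrier the forecaster said 4.5 kcal/mol, which is 0.9 kcal/mol too high.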